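Which bonds have to be made and broken in `CO[C:6](=[O:1])[CH-:3][N+:9]#[C:7]C[Si](C)(C)C>>CO[c:6]1[o:1][c:7](C[Si](C)(C)C)[n:9][cH:3]1`? One new bond is drawn, C7-O1, and no bond is marked as broken. Look at the neighbours of that bond in the drawing. C3 carries the negative formal charge on the left and N9 the positive one. C3-C6 rises to a double bond, and C6-O1 drops to a single bond. C7-N9 is drawn triple on the left and stands in the ring on the right. The product has a five-membered ring.

The step drawn here, read from left to right, is a ring closure of a C-acyl nitrile ylide to an oxazole.

What is open? How high is the barrier of this step? And is it one number, or several, depending on the kind of energy and on where you start counting?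

Let us fix the convention first: energies are given in electronic energy at ωB97M-V/def2-TZVP//B3LYP-D3(BJ)/def2-SVP in the gas phase and a barrier is counted from the reactant at its lowest located minimum, unless something else is named. For this ring closure the calculation finds a 6.6 kcal/mol barrier at ωB97M-V/def2-TZVP//B3LYP-D3(BJ)/def2-SVP in the gas phase, in electronic energy, above the reactant at its lowest located minimum.

Now walk through the kinds of energy, starting from that bare electronic value. Zero-point energy is the vibrational energy a molecule keeps even at absolute zero. With that term included, you have a 6.1 kcal/mol barrier at ωB97M-V/def2-TZVP//B3LYP-D3(BJ)/def2-SVP in the gas phase, in electronic energy with zero-point energy, above the reactant at its lowest located minimum. What about enthalpy? Here the step shows a 5.7 kcal/mol barrier at ωB97M-V/def2-TZVP//B3LYP-D3(BJ)/def2-SVP in the gas phase, in enthalpy, above the reactant at its lowest located minimum. The barrier, counted from the reactant at its lowest located minimum, moves by 0.9 kcal/mol when enthalpy takes the place of electronic energy at B3LYP-D3(BJ)/def2-SVP in the gas phase: the two values count as about the same.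

And free energy? In the harmonic treatment the calculation reports a 6.1 kcal/mol barrier at ωB97M-V/def2-TZVP//B3LYP-D3(BJ)/def2-SVP in the gas phase, in free energy (harmonic, 1 atm), above the reactant at its lowest located minimum. Switch the standard state, and you find a 6.1 kcal/mol barrier at ωB97M-V/def2-TZVP//B3LYP-D3(BJ)/def2-SVP in the gas phase, in free energy (harmonic, 1 M), above the reactant at its lowest located minimum. Now treat the low modes after Grimme: the step carries a 6.2 kcal/mol barrier at ωB97M-V/def2-TZVP//B3LYP-D3(BJ)/def2-SVP in the gas phase, in free energy (low modes after Grimme, 1 atm), above the reactant at its lowest located minimum. Switch the standard state again and you arrive at a 6.2 kcal/mol barrier at ωB97M-V/def2-TZVP//B3LYP-D3(BJ)/def2-SVP in the gas phase, in free energy (low modes after Grimme, 1 M), above the reactant at its lowest located minimum.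

From where is the barrier counted? This step has one reactant, so there are no two partners to separate. Every value so far has stood on the reactant at its lowest located minimum. The path has a minimum at its reactant end too, a starting point of its own. From there you read a 6.6 kcal/mol barrier at ωB97M-V/def2-TZVP//B3LYP-D3(BJ)/def2-SVP in the gas phase, in electronic energy, above the minimum at the reactant end of the path.

Where does the step lead? The step has a reaction energy of -15.1 kcal/mol at B3LYP-D3(BJ)/def2-SVP in the gas phase, in electronic energy, between the minima at the two ends of the path. It has a reaction energy of -23.7 kcal/mol at ωB97M-V/def2-TZVP//B3LYP-D3(BJ)/def2-SVP in the gas phase, in electronic energy, between the minima at the two ends of the path.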